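Which way round does `[N-:3]=[N+:8]=[O:2]` add across `[CH2:9]=[C:5](C)C(=O)CC`, and how high is the barrier each way?

Let us begin with what the drawings show, before any energy comes in. The partner with the double bond has two quite different ends. C5 carries a methyl group and the carbonyl carbon of an ethyl ketone, and it holds no hydrogen. C9 is a plain methylene end with two hydrogens and no substituent. The other molecule is a chain of three atoms: N3 at one end, N8 in the middle and O2 at the other end. As drawn, N3 carries the formal negative charge and N8 the formal positive charge.

Each end of the chain has to find an end of the double bond, and there are two ways of pairing them. One pairing is drawn as `[N-:3]=[N+:8]=[O:2].CCC(=O)[C:5](C)=[CH2:9]>>CCC(=O)[C@@:5]1(C)[N:3]=[N:8][O:2][CH2:9]1`. In this substituted carbon at nitrogen path, the new bonds are O2-C9 and N3-C5, and the product is `CCC(=O)[C@]1(C)CON=N1`. The other pairing is drawn as `[N-:3]=[N+:8]=[O:2].CCC(=O)[C:5](C)=[CH2:9]>>CCC(=O)[C@:5]1(C)[O:2][N:8]=[N:3][CH2:9]1`. In this substituted carbon at oxygen path, the new bonds are O2-C5 and N3-C9, and the product is `CCC(=O)[C@@:5]1(C)[CH2:9][N:3]=[N:8][O:2]1`. Each product holds a five-membered ring of two carbons, two nitrogens and one oxygen, and in each of them C5 ends up bonded to four non-hydrogen atoms.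

Here is what one would expect from the structures alone, as a forecaster argued it without any numbers. The forecaster reasoned that the bond to the exposed carbon C9 would form first and that the bond to C5 would lag behind. It reasoned that N3 would carry the larger frontier coefficient and would be the most reactive end of the dipole. N3 should then pair with C9, and that would leave O2 to close onto C5. The forecaster thought that a carbon-oxygen bond would be the stronger of the two possible bonds to C5. It judged that the reverse pairing would put the poorer end, O2, at C9 and would leave N3 to do the late bonding at C5. The forecaster expected that the substituted carbon at oxygen path would have the lower barrier.

Unless something else is named, barriers are counted from the separated molecules and given in electronic energy, in the gas phase, at ωB97M-V/def2-TZVP//B3LYP-D3(BJ)/def2-SVP. The blind forecast that the substituted carbon at oxygen path would have the lower barrier does not hold: the barrier in electronic energy above the separated molecules at ωB97M-V/def2-TZVP//B3LYP-D3(BJ)/def2-SVP in the gas phase on the substituted carbon at nitrogen path, 28.8 kcal/mol, and that on the substituted carbon at oxygen path, 28.4 kcal/mol, are about the same.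

Now let us go to the two saddle points themselves. The charges are IAO charges and the bond orders are of Wiberg's kind, in the IAO basis, at B3LYP-D3(BJ)/def2-SVP. Both transition states have the reacting atoms in a ring of five atoms, and both are s-cis: the non-reacting carbonyl group on C5 has its oxygen on the same side of its bond to C5 as the double bond between C5 and C9. In the calculation, the optimised saddle point of the first pairing shows lengths of 1.99 Å for O2-C9 and 2.08 Å for N3-C5 at the transition state of the substituted carbon at nitrogen path. Its counterpart in the second pairing shows lengths of 2.17 Å for O2-C5 and 1.92 Å for N3-C9 at the transition state of the substituted carbon at oxygen path.

Put the two barriers beside each other, and the barrier in electronic energy above the separated molecules at ωB97M-V/def2-TZVP//B3LYP-D3(BJ)/def2-SVP in the gas phase of the substituted carbon at oxygen path and that of the substituted carbon at nitrogen path lie 0.4 kcal/mol apart, which counts as about the same. The substituted carbon at oxygen path and the substituted carbon at nitrogen path lie too close to name a winner.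

What, then, tells the two transition states apart? Begin with the position of each along its path. The transition state of the substituted carbon at nitrogen path is central, while the transition state of the substituted carbon at oxygen path is early. Inside the second pairing, the two new bonds stand at different points: N3-C9 is further along than O2-C5 at the transition state of the substituted carbon at oxygen path.

Now take the charges at the two ends of the chain. The charge on O2 at the transition state of the substituted carbon at oxygen path, -0.30 e, is more negative than that at the transition state of the substituted carbon at nitrogen path, -0.26 e. At the nitrogen end, the charge on N3 at the transition state of the substituted carbon at nitrogen path, -0.17 e, and that at the transition state of the substituted carbon at oxygen path, -0.15 e, are about the same.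

The two carbons of the double bond can be read in the same way. The saddle point of the first pairing has a charge of -0.03 e on C5 at the transition state of the substituted carbon at nitrogen path and a charge of -0.18 e on C9. The saddle point of the second pairing has a charge of 0.03 e on C5 at the transition state of the substituted carbon at oxygen path and a charge of -0.24 e on C9.

Beyond the saddle points lie the two rings. The reaction energy in electronic energy between the separate, relaxed molecules of the two sides at ωB97M-V/def2-TZVP//B3LYP-D3(BJ)/def2-SVP in the gas phase on the substituted carbon at nitrogen path, -9.8 kcal/mol, is higher than that on the substituted carbon at oxygen path, -11.7 kcal/mol.

One further comparison of the barriers remains: the barrier in electronic energy above the separated molecules at B3LYP-D3(BJ)/def2-SVP in the gas phase on the substituted carbon at nitrogen path, 23.7 kcal/mol, is higher than that on the substituted carbon at oxygen path, 22.4 kcal/mol.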